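`CC(C)/[CH:5]=[S+:6]/[O-:2].C1CC1[CH:3]=[CH2:8]`

Both reactions start from the same dipole, `CC(C)/[CH:5]=[S+:6]/[O-:2]`, in which C5 is double-bonded to S6 and S6 is bonded to O2. The isopropyl group on C5 is common to both as well. In each reaction an alkene with a terminal methylene carbon, C8, adds across C5 and O2. Two bonds form, C5-C8 and O2-C3, and a ring of five atoms closes, made up of C5, S6, O2, C3 and C8. The cyclopropyl member is drawn as `CC(C)/[CH:5]=[S+:6]/[O-:2].C1CC1[CH:3]=[CH2:8]>>CC(C)[C@@H:5]1[S:6][O:2][C@H:3](C2CC2)[CH2:8]1`, and the ethylthio member as `CC(C)/[CH:5]=[S+:6]/[O-:2].CCS[CH:3]=[CH2:8]>>CCS[C@@H:3]1[O:2][S:6][C@H:5](C(C)C)[CH2:8]1`.

One thing differs, the group on C3: a cyclopropyl ring in `[CH2:8]=[CH:3]C1CC1` and an ethylthio group in `[CH2:8]=[CH:3]SCC`. It is attached through carbon in the one alkene and through sulfur in the other. C3 takes on a new bond to O2, and the varied group stands directly on that atom. C8 lies next to it. What does this one exchange do to the height of the barrier? And at the transition state, does the bond at the substituted carbon respond, the bond at the methylene end, or both?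

What follows is electronic energy at ωB97M-V/def2-TZVP on geometries from B3LYP-D3(BJ)/def2-SVP in the gas phase, with each barrier counted from the separated molecules, wherever nothing else is named. Each member's transition state is the endo one; the exo paths are not compared here. In the calculation, going from the cyclopropyl member to the ethylthio member lowers the barrier in electronic energy above the separated molecules at ωB97M-V/def2-TZVP//B3LYP-D3(BJ)/def2-SVP in the gas phase by 7.8 kcal/mol, from 20.1 kcal/mol to 12.3 kcal/mol.

Now the transition states, one bond at a time. The varied group stands on C3, and the bond closing there is O2-C3. How long is it at the saddle point? O2-C3 at the transition state of the ethylthio member, 2.63 Å, is longer than that bond at the transition state of the cyclopropyl member, 2.34 Å. At the other end of the alkene is C5-C8, which joins the carbon bearing the isopropyl group to the methylene carbon. For this bond, C5-C8 at the transition state of the cyclopropyl member, 2.11 Å, is longer than that bond at the transition state of the ethylthio member, 2.02 Å.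

Which of the two has come further in each member? By bond order is meant the Wiberg bond order in the IAO basis, at B3LYP-D3(BJ)/def2-SVP. At the transition state of the cyclopropyl member, C5-C8 is further along than O2-C3, and C5-C8 is further along than O2-C3 at the transition state of the ethylthio member. How much of the bond change has been made by this point? The mean share of their change in bond order that the two forming bonds have made at the transition state of the cyclopropyl member, 36%, and that at the transition state of the ethylthio member, 34%, are about the same. On the position along the path, the transition state is early in both members. How evenly do the two forming bonds change? The synchronicity at the transition state of the cyclopropyl member, 0.76, is larger than that at the transition state of the ethylthio member, 0.52.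

Where does the step end? The product of each member holds the closed ring, and for the step as a whole, the reaction energy in electronic energy between the separate, relaxed molecules of the two sides at ωB97M-V/def2-TZVP//B3LYP-D3(BJ)/def2-SVP in the gas phase for the cyclopropyl member, -37.3 kcal/mol, and that for the ethylthio member, -36.6 kcal/mol, are about the same.

Does the O2-C3 distance at the transition state go along with the barrier here?

In this pair the lower barrier in electronic energy above the separated molecules at ωB97M-V/def2-TZVP//B3LYP-D3(BJ)/def2-SVP in the gas phase goes with the longer O2-C3 distance at the transition state.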